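`CC[B:9](CC)[CH2:4]/[CH:3]=[CH:6]/OC(F)(F)F>>CC[B:9](CC)[C@@H:6](OC(F)(F)F)[CH:3]=[CH2:4]`

`CC[B:9](CC)[CH2:4]/[CH:3]=[CH:6]/F>>CC[B:9](CC)[C@@H:6](F)[CH:3]=[CH2:4]`

Read from left to right, both reactions drawn here are of one class: each is a 1,3-borotropic shift of an allylboron compound.

Same in both: boron B9 with its two ethyl groups, and a three-carbon chain running C4, C3, C6. In each reactant B9 is bonded to C4, a methylene carbon; C4 is singly bonded to C3, and C3 is double-bonded to C6. The bond changes are shared as well. B9-C6 forms and B9-C4 breaks, which takes the boron from one end of the chain to the other. C4-C3 rises to a double bond and C3-C6 drops to a single bond. The ethyl groups on B9 are untouched on both sides of the arrow.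

The one thing changed is the group on C6. The trifluoromethoxy member has an oxygen on C6, and that oxygen carries a carbon with three fluorines. The fluoro member has one fluorine bonded straight to C6. Either way the group sits directly on an atom that gains a bond, and it stays on C6 through the shift.

In each product C6 holds B9, its group, one hydrogen and C3, and C3 and C4 make up a vinyl group with C4 as the terminal methylene. C6 is drawn with a defined configuration.

Both members' barriers are counted from the reactant at its lowest located minimum; all barriers here are electronic energies from one level, B3LYP-D3(BJ)/def2-SVP; the geometries come from the gas phase for both media; a gap is called only where it is larger than 1.0 kcal/mol.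

The trifluoromethoxy member's barrier stands at 14.5 kcal/mol and the fluoro member's at 16.5 kcal/mol in the gas phase, a gap of 2.0 kcal/mol with the trifluoromethoxy member as the lower.

In a conductor-like polarizable continuum model of acetonitrile, the trifluoromethoxy member has a barrier of 14.0 kcal/mol and the fluoro member one of 16.1 kcal/mol, a gap of 2.1 kcal/mol with the trifluoromethoxy member as the lower.

The trifluoromethoxy member's barrier moves by -0.5 kcal/mol from the gas phase to the conductor-like model of acetonitrile, the fluoro member's by -0.4 kcal/mol; with its sign, as the fluoro member's barrier less the trifluoromethoxy member's, the gap reads +2.0 kcal/mol and then +2.1 kcal/mol: a move of 0.1 kcal/mol.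

Among 90 counted pairs that 91 reactions of the class form, barriers move by 0.5 kcal/mol in the median, gaps by 0.2 kcal/mol, each taken without its sign; in eight of ten pairs the gap moves by 0.4 kcal/mol at most; the order that is called in the gas phase, in 56 pairs, stands in the conductor-like model of acetonitrile in 54, is turned round in none and is too close to call in 2; this pair is one of those counted.

Turning to a further pair of the class, the gap in the gas phase stands for the gap in the conductor-like model of acetonitrile, give or take 0.4 kcal/mol in eight cases of ten; against a gap's 0.2 kcal/mol, a barrier's own median move is 0.5 kcal/mol: twice as much or more; none of these numbers says how accurate the continuum model is.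

For this pair the gap's move is 0.1 kcal/mol: within the 0.4 kcal/mol of eight in ten; the pair's order holds: the trifluoromethoxy member has the lower barrier in the gas phase and in the conductor-like model of acetonitrile.

How often such an estimate holds was counted on some computed cases of the class; for further cases it may hold less often.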